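`CCC[C@@:6]1(C)[CH2:8][C:4](=O)[O:1]1`

How much does the barrier of this step change when I change the level of theory?

Let us begin with the drawing, before any energy. The starting molecule holds a four-membered ring of O1, C4, C8 and C6. C6 carries a methyl group and a propyl chain besides the ring oxygen O1, and it is a stereocentre. C8 is a ring methylene lying between C6 and C4. C4 is the carbonyl carbon, bonded to O1 in the ring and to its second oxygen outside the ring.

Here is the reaction as drawn: `CCC[C@@:6]1(C)[CH2:8][C:4](=O)[O:1]1>>CCC[C:6](C)=[CH2:8].O=[C:4]=[O:1]`

As drawn, from left to right, this step is a loss of carbon dioxide from a beta-lactone ([2+2] cycloreversion to an alkene).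

Now read the two sides against each other. C8-C4 breaks and C6-O1 breaks, so the ring comes apart into two molecules. C8-C6 rises to a double bond, which gives the alkene with its methylene end. O1-C4 rises to a double bond, which gives carbon dioxide. C6 keeps its methyl group and its propyl chain, and the drawn alkene has no stereocentre left.

Now to your question. The saddle point between these two sides, and the minima on both sides, were optimised at B3LYP-D3(BJ)/def2-SVP in gas phase. Every other level in this answer is a single-point energy on those same structures. How far does each level sit from the level of the geometry? How high is the barrier at each one? And what becomes of the reaction energy?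

One convention comes first: what follows is electronic energy at B3LYP-D3(BJ)/def2-SVP in the gas phase wherever nothing else is named, with each barrier counted from the reactant at its lowest located minimum.

Take the shifts before the barriers themselves, one level at a time. First, going from B3LYP-D3(BJ)/def2-SVP to B3LYP-D3(BJ)/def2-TZVP//B3LYP-D3(BJ)/def2-SVP, in electronic energy in the gas phase, lowers the barrier, counted from the reactant at its lowest located minimum, by 3.5 kcal/mol. Next, going from B3LYP-D3(BJ)/def2-SVP to M06-2X/def2-TZVP//B3LYP-D3(BJ)/def2-SVP, in electronic energy in the gas phase, raises the barrier, counted from the reactant at its lowest located minimum, by 4.9 kcal/mol. Then, going from B3LYP-D3(BJ)/def2-SVP to PBE0-D3(BJ)/def2-SVP//B3LYP-D3(BJ)/def2-SVP, in electronic energy in the gas phase, raises the barrier, counted from the reactant at its lowest located minimum, by 4.8 kcal/mol. Going on, going from B3LYP-D3(BJ)/def2-SVP to ωB97X-D/6-311+G(d,p)//B3LYP-D3(BJ)/def2-SVP, in electronic energy in the gas phase, raises the barrier, counted from the reactant at its lowest located minimum, by 2.8 kcal/mol. Finally, going from B3LYP-D3(BJ)/def2-SVP to ωB97X-D/def2-SVP//B3LYP-D3(BJ)/def2-SVP, in electronic energy in the gas phase, raises the barrier, counted from the reactant at its lowest located minimum, by 6.6 kcal/mol.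

Now the heights themselves, in the same order, with the geometry's own level at the head. Keeping the structures of the saddle point and of the minima on both sides as B3LYP-D3(BJ)/def2-SVP gave them, the barrier in electronic energy above the reactant at its lowest located minimum in the gas phase is 33.5 kcal/mol at B3LYP-D3(BJ)/def2-SVP, 29.9 kcal/mol at B3LYP-D3(BJ)/def2-TZVP, 38.4 kcal/mol at M06-2X/def2-TZVP, 38.3 kcal/mol at PBE0-D3(BJ)/def2-SVP, 36.3 kcal/mol at ωB97X-D/6-311+G(d,p) and 40.1 kcal/mol at ωB97X-D/def2-SVP.

What remains is the energy between the two sides, the alkene with carbon dioxide set against the starting ring, in the same order of levels. The calculation arrives at a -6.1 kcal/mol reaction energy in electronic energy between the separate, relaxed molecules of the two sides at B3LYP-D3(BJ)/def2-SVP in the gas phase. Next comes a -11.6 kcal/mol reaction energy in electronic energy between the separate, relaxed molecules of the two sides at B3LYP-D3(BJ)/def2-TZVP//B3LYP-D3(BJ)/def2-SVP in the gas phase. The third value is a -6.8 kcal/mol reaction energy in electronic energy between the separate, relaxed molecules of the two sides at M06-2X/def2-TZVP//B3LYP-D3(BJ)/def2-SVP in the gas phase. The fourth is a 0.7 kcal/mol reaction energy in electronic energy between the separate, relaxed molecules of the two sides at PBE0-D3(BJ)/def2-SVP//B3LYP-D3(BJ)/def2-SVP in the gas phase. Then stands a -6.3 kcal/mol reaction energy in electronic energy between the separate, relaxed molecules of the two sides at ωB97X-D/6-311+G(d,p)//B3LYP-D3(BJ)/def2-SVP in the gas phase. The sixth value is a -2.3 kcal/mol reaction energy in electronic energy between the separate, relaxed molecules of the two sides at ωB97X-D/def2-SVP//B3LYP-D3(BJ)/def2-SVP in the gas phase.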